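On seeing the structures, the forecaster thought the alkyne should behave as an essentially unactivated alkyne. I set the reaction down before I go on: `O=C1CC[N+:5](=[CH2:3])[N-:1]1.CC(=O)N(C)C[C:6]#[CH:7]>>CC(=O)N(C)C[C:6]1=[CH:7][CH2:3][N:5]2CCC(=O)[N:1]21`. As drawn, from left to right, this step is a 1,3-dipolar cycloaddition of an azomethine imine to an alkyne. Partner A is `[CH2:3]=[N+:5]1CCC(=O)[N-:1]1`, which bears N1, C3 and N5, and partner B is `[CH:7]#[C:6]CN(C)C(C)=O`, which bears C6 and C7.

I read partner A. It is a five-membered ring with one ring carbonyl. C3 is the exocyclic methylene carbon, joined to N5 by a drawn double bond. N5 bears the formal positive charge and N1 the formal negative charge. N1 is bonded to N5 and to the carbonyl carbon.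

I read partner B. C7 is the terminal alkyne carbon and carries the hydrogen. C6 is the inner alkyne carbon, and a methylene links it to the nitrogen of a tertiary amide.

I commit to the bonds. Two bonds must form: C3-C7 and N1-C6. C3-N5 drops to a single bond. In the product, a double bond joins C6 and C7. A new five-membered ring closes onto the old one, and the two rings share a nitrogen-nitrogen bond.

Back to the forecast. The forecaster reasoned that an amide one carbon removed from the triple bond would perturb it only weakly. It reasoned that the filled orbital of the dipole should meet the empty orbital of the alkyne. The forecaster mistakenly expected the largest filled-orbital coefficient on C3, though in an azomethine imine that lies on the terminal nitrogen, here N1. It expected the larger empty-orbital coefficient on C7. Delocalisation of the charge on N1 into the ring carbonyl should dampen the nucleophilicity of N1. Both contacts should stay long at the saddle point, with C3-C7 the shorter of the two. The forecaster pictured long forming bonds, and it concluded that the transition state would be early. The forecaster thought azomethine imines reactive dipoles, but it argued that an unactivated alkyne and lost dipole conjugation would cost energy. The barrier should reflect that balance.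

Now the calculation. I begin with the geometry, one contact at a time. The optimised structure has C3-C7 at 2.14 Å at the transition state. The forecast of 2.22 Å for C3-C7 proved 0.08 Å too long, which counts as a hit.

Next, the contact at the nitrogen. The same saddle point shows N1-C6 at 2.39 Å. The forecast of 2.35 Å for N1-C6 proved 0.04 Å too short, which counts as a hit.

I compare these with the finished ring. The path ends with C3-C7 at 1.51 Å at the product end of the path and N1-C6 at 1.40 Å.

I want a measure of bonding next. The charges are IAO charges and the bond orders are of Wiberg's kind, in the IAO basis, at B3LYP-D3(BJ)/def2-SVP. At the saddle point I read a bond order of 0.37 for C3-C7 at the transition state and a bond order of 0.21 for N1-C6. The drawn multiple bonds stand at a bond order of 1.39 for C3-N5 and a bond order of 2.50 for C7-C6.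

I turn these into progress along the path. C3-C7 has made 36% of its change in bond order. N1-C6 has made 20% of its change in bond order. On average the two forming bonds stand at 28% of their change in bond order, and the calculation adds a synchronicity of 0.72 at the transition state. The blind forecast that the transition state would be early holds: the saddle point is early. At the transition state, C3-C7 is further along than N1-C6. The path has a single stage.

I turn to the energies now. Unless something else is named, an energy here is an electronic energy at M06-2X/def2-TZVP on geometries from B3LYP-D3(BJ)/def2-SVP in the gas phase and a barrier is counted from the separated molecules. Reshaping the molecules comes at a price, and the calculation charges 11.9 kcal/mol of electronic energy to distort partner A into its transition-state shape at B3LYP-D3(BJ)/def2-SVP in the gas phase. Beside it stands 9.7 kcal/mol of electronic energy to distort partner B into its transition-state shape at B3LYP-D3(BJ)/def2-SVP in the gas phase. Against both stands an electronic interaction energy of -21.0 kcal/mol between the two distorted partners at the transition state at B3LYP-D3(BJ)/def2-SVP in the gas phase. The step as a whole carries a -59.3 kcal/mol reaction energy in electronic energy between the separate, relaxed molecules of the two sides at M06-2X/def2-TZVP//B3LYP-D3(BJ)/def2-SVP in the gas phase.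

Last comes the climb itself. On the geometries optimised at B3LYP-D3(BJ)/def2-SVP, the saddle point's and those of the minima on both sides, the barrier in electronic energy above the separated molecules in the gas phase comes to 5.7 kcal/mol at B3LYP-D3(BJ)/def2-TZVP, 5.2 kcal/mol at M06-2X/6-311+G(d,p), 5.9 kcal/mol at ωB97X-D/6-311+G(d,p) and 7.4 kcal/mol at M06-2X/def2-TZVP. The blind forecast of 17.5 kcal/mol for the barrier in electronic energy above the separated molecules at M06-2X/def2-TZVP//B3LYP-D3(BJ)/def2-SVP in the gas phase proved 10.1 kcal/mol too high.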